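A: In `C[C@H:6]1[S:4][CH:2]=[C:7]1c1ccco1` the four-membered ring holds S4, C2, C7 and C6. A methyl group and a hydrogen sit on C6, a furan ring sits on C7, and C2 carries a hydrogen. The step as drawn is `C[C@H:6]1[S:4][CH:2]=[C:7]1c1ccco1>>C/[CH:6]=[C:7](\c1ccco1)[CH:2]=[S:4]`.

B: What has to change from left to right?

A: S4-C6 breaks. C2-C7 drops to a single bond. S4-C2 rises to a double bond, and C7-C6 rises to a double bond.

As drawn, from left to right, this step is a four-electron ring opening of a 2H-thiete.

B: How high is the saddle point on that path? Which kind of energy does the word barrier mean here, and from which starting point is it counted?

A: Take the plain convention for a start. The level is ωB97M-V/def2-TZVP//B3LYP-D3(BJ)/def2-SVP in the gas phase, the energies are given in electronic energy and a barrier is counted from the reactant at its lowest located minimum, unless something else is named. For this saddle point the calculation gives a barrier of 27.5 kcal/mol in electronic energy above the reactant at its lowest located minimum at ωB97M-V/def2-TZVP//B3LYP-D3(BJ)/def2-SVP in the gas phase.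

B: Now go through the kinds of energy, one at a time. What comes with zero-point energy?

A: Zero-point energy is the vibrational energy that a molecule keeps even in its lowest vibrational state. With that term included, the step has a barrier of 26.0 kcal/mol in electronic energy with zero-point energy above the reactant at its lowest located minimum at ωB97M-V/def2-TZVP//B3LYP-D3(BJ)/def2-SVP in the gas phase.

B: And enthalpy?

A: Enthalpy brings a barrier of 26.1 kcal/mol in enthalpy above the reactant at its lowest located minimum at ωB97M-V/def2-TZVP//B3LYP-D3(BJ)/def2-SVP in the gas phase.

B: Free energy next, and what of the low modes?

A: The harmonic treatment yields a barrier of 25.7 kcal/mol in free energy (harmonic, 1 atm) above the reactant at its lowest located minimum at ωB97M-V/def2-TZVP//B3LYP-D3(BJ)/def2-SVP in the gas phase. The treatment of the low modes after Grimme yields a barrier of 25.8 kcal/mol in free energy (low modes after Grimme, 1 atm) above the reactant at its lowest located minimum at ωB97M-V/def2-TZVP//B3LYP-D3(BJ)/def2-SVP in the gas phase.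

B: What does the standard state do to these two?

A: The harmonic treatment at the other standard state has a barrier of 25.7 kcal/mol in free energy (harmonic, 1 M) above the reactant at its lowest located minimum at ωB97M-V/def2-TZVP//B3LYP-D3(BJ)/def2-SVP in the gas phase. The Grimme treatment at that standard state has a barrier of 25.8 kcal/mol in free energy (low modes after Grimme, 1 M) above the reactant at its lowest located minimum at ωB97M-V/def2-TZVP//B3LYP-D3(BJ)/def2-SVP in the gas phase.

B: There is one reactant here, with no partner to separate from. Which other starting point does the count have?

A: The minimum at the reactant end of the path is a starting point of its own. Counted from there, the calculation places a barrier of 26.8 kcal/mol in electronic energy above the minimum at the reactant end of the path at ωB97M-V/def2-TZVP//B3LYP-D3(BJ)/def2-SVP in the gas phase.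

B: And where does the step lead?

A: The path has a reaction energy of -3.2 kcal/mol in electronic energy between the minima at the two ends of the path at B3LYP-D3(BJ)/def2-SVP in the gas phase. The path also has a reaction energy of 1.5 kcal/mol in electronic energy between the minima at the two ends of the path at ωB97M-V/def2-TZVP//B3LYP-D3(BJ)/def2-SVP in the gas phase.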